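How far, and which way, is the barrier of a step like this one corrected, and what margin do I keep on a further step of its kind?

Start with the drawing, `C[NH:9][CH3:7].[H]/[N:4]=[CH:8]\C(C)(C)C>>CC(C)(C)[CH:8]([NH:4][CH3:7])[NH:9]C`: a tert-butyl group and a hydrogen sit on C8, a single hydrogen sits on N4, and N9 carries a hydrogen, the methyl carbon C7 and a second methyl group. What changes in this step is this: two carbon-nitrogen bonds form, a carbon-nitrogen bond breaks and a carbon-nitrogen double bond becomes a single bond; the class of this step holds steps that start from two molecules, taken from a public data set and computed anew, that share one pattern of such changes with it. In the steps of one class the same bonds change and the same ones share an atom; the members have at most 10 non-hydrogen atoms.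

Now put the atoms to those changes. One molecule is dimethylamine, with N9 as its nitrogen. The other is an imine: N4 and C8 share the double bond, and the carbon next to C8 is quaternary, bearing three methyl groups. N9 finds a new partner in C8, and the C8-N9 bond forms. C7 passes from one nitrogen to the other: the N4-C7 bond forms and the C7-N9 bond breaks. The C8-N4 bond drops to a single bond. Each of the four reacting atoms stands in two of these four bonds, and at the saddle point N9, C8, N4 and C7 form a ring of four atoms. The product is one molecule: C8 bears both nitrogens beside its tert-butyl group and hydrogen, N4 bears C7 as a methyl group, and N9 keeps its other methyl group.

Both barriers count from the separated molecules, at B3LYP-D3(BJ)/def2-SVP in the gas phase, with geometries and harmonic frequencies of that level; in this class two molecules meet at the saddle point. Zero-point energy is what a molecule's vibrations keep at absolute zero; a barrier takes in its change from starting point to saddle point. This step's barrier: 74.9 kcal/mol in electronic energy, 75.0 kcal/mol with zero-point energy; the correction is +0.1 kcal/mol. 102 steps of the class are counted: their median correction is +1.2 kcal/mol, and four of five run from +0.1 kcal/mol to +1.9 kcal/mol; this step's correction lies at the lower end of that range. The rule to carry over: electronic barrier plus 1.2 kcal/mol gives the barrier with zero-point energy, within 1.1 kcal/mol for at least four in five counted steps. On this step the rule predicts 76.1 kcal/mol, the calculation finds 75.0 kcal/mol, 1.1 kcal/mol away, inside the margin.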